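Notes on this step, groups first, as drawn in `C[C@@H:7]1[CH:9]=[C:4](C(F)(F)F)[CH2:3][C:2]1=[O:5]>>C/[CH:7]=[CH:9]\[C:4](C(F)(F)F)=[CH2:3].[C-:2]#[O+:5]`: C7 carries a methyl group and one hydrogen, C4 carries a trifluoromethyl group, C3 is a methylene, and C2 is the carbonyl carbon, double-bonded to O5.

The step drawn here, read from left to right, is a cheletropic loss of carbon monoxide from a cyclic ketone to a diene.

The left side is one molecule, a five-membered cyclic ketone with one double bond in the ring. The ring runs C2, C7, C9, C4, C3 and closes back on C2, and the ring double bond is C9-C4. C7 is a stereocentre with its configuration drawn. The right side is two molecules: the open-chain diene `[CH2:3]=[C:4](/[CH:9]=[CH:7]\C)C(F)(F)F` and carbon monoxide, `[C-:2]#[O+:5]`. Two bonds break, C7-C2 and C3-C2, and C2 leaves the carbon chain with O5 still attached. No new bond joins atoms that were unconnected on the left. C7-C9 rises to a double bond. C4-C3 rises to a double bond, which makes C3 a methylene end. C9-C4 drops to a single bond, the link between the two alkene units. The new C7-C9 double bond is drawn cis, with the methyl group and C4 on the same side. C2-O5 is drawn as a triple bond in carbon monoxide, with a formal negative charge on C2 and a formal positive charge on O5.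

A reaction energy is the difference between the separate, relaxed molecules of the two sides; one set of geometries, optimised at B3LYP-D3(BJ)/def2-SVP, serves both levels; the energies are electronic, in the gas phase.

This step's reaction energy is 24.7 kcal/mol at M06-2X/def2-TZVP and 26.4 kcal/mol at ωB97M-V/def2-TZVP, a shift of +1.7 kcal/mol.

Among the 454 steps counted for this class, the median shift is +1.8 kcal/mol and eight of ten fall between +1.0 kcal/mol and +2.6 kcal/mol; this step, one of those counted, lies inside that span.

Given a further step of the class, add 1.8 kcal/mol to its reaction energy at M06-2X/def2-TZVP to estimate the one at ωB97M-V/def2-TZVP, give or take 0.8 kcal/mol (how far the span above reaches from its median); the margin is on the shift between the two levels alone, not on how accurate either level is.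

For this step the rule yields 24.7 kcal/mol plus 1.8 kcal/mol, that is 26.5 kcal/mol, where ωB97M-V/def2-TZVP gives 26.4 kcal/mol; the difference, 0.1 kcal/mol, is inside the margin.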